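`C[N:10]1[C:3](=[O:4])[C:6](=[O:7])[C:9](Cl)=[C:8]1c1ccco1>>C/[N:10]=[C:8](\c1ccco1)[C:9](Cl)=[C:6]=[O:7].[C-:3]#[O+:4]`

`C[N:10]1[C:3](=[O:4])[C:6](=O)[C:9](Cl)=[C:8]1c1c(F)c(F)c(F)c(F)c1F>>C/[N:10]=[C:8](\c1c(F)c(F)c(F)c(F)c1F)[C:9](Cl)=[C:6]=O.[C-:3]#[O+:4]`

Each of the two reactions drawn here, read from left to right, is a loss of carbon monoxide from a pyrrole-2,3-dione to an imidoylketene.

The 2-furyl member and the pentafluorophenyl member share one core and one set of bond changes. Each reactant is a five-membered ring of one nitrogen and four carbons. Around that ring, N10 carries a methyl group and is bonded to C3 and C8; C3 and C6 are adjacent carbonyl carbons, with O4 on C3; C9 carries a chlorine atom and is joined by a double bond to C8. Two bonds break, N10-C3 and C3-C6, and both end at C3: the ring opens and C3 departs with O4 as carbon monoxide. In the remaining chain, N10-C8 rises to a double bond, C9-C8 drops to a single bond, and C6-C9 rises to a double bond; in the carbon monoxide, C3-O4 rises to a triple bond. C6 retains its oxygen, so the open fragment ends in a ketene unit running from C9 through C6 to that oxygen, and N10 becomes an imine nitrogen that still carries its methyl group. The products of each reaction are this open-chain imidoylketene and carbon monoxide. The one group that is changed sits on C8: a furan ring in the 2-furyl member, a benzene ring bearing five fluorine atoms in the pentafluorophenyl member, each bonded through a ring carbon. C8 is an end of neither bond that breaks. It stands next to N10, which gives up its bond to C3, and it is itself an atom of N10-C8 and C9-C8.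

The barriers are given in electronic energy, in the gas phase; one set of geometries, from B3LYP-D3(BJ)/def2-SVP, serves both levels; gaps of 1.0 kcal/mol or less are left uncalled; either member's barrier starts from the reactant at its lowest located minimum. At B3LYP-D3(BJ)/def2-SVP, the 2-furyl member has a barrier of 53.9 kcal/mol and the pentafluorophenyl member one of 48.2 kcal/mol; the pentafluorophenyl member's is the lower by 5.7 kcal/mol. The barriers at ωB97M-V/def2-TZVP are 49.2 kcal/mol for the 2-furyl member and 45.6 kcal/mol for the pentafluorophenyl member; between the two lies a gap of 3.6 kcal/mol, the pentafluorophenyl member being the lower. Set against B3LYP-D3(BJ)/def2-SVP, ωB97M-V/def2-TZVP moves the 2-furyl member's barrier by -4.7 kcal/mol and the pentafluorophenyl member's by -2.6 kcal/mol; taken as the pentafluorophenyl member's barrier less the 2-furyl member's, the gap is -5.7 kcal/mol at B3LYP-D3(BJ)/def2-SVP and -3.6 kcal/mol at ωB97M-V/def2-TZVP, a move of 2.1 kcal/mol. Among 218 counted pairs that 155 reactions of the class form, the same change of level moves a barrier by 2.7 kcal/mol in the median and a pair's gap by 0.4 kcal/mol, sizes without sign; eight of ten gaps move by 1.0 kcal/mol or less; counted over the 152 pairs whose gap is called at B3LYP-D3(BJ)/def2-SVP: the same order at ωB97M-V/def2-TZVP in 131, the other order in none, too close to call in 21; this pair is one of those counted. With a further pair of the class in view, take the gap at B3LYP-D3(BJ)/def2-SVP as the estimate of the gap at ωB97M-V/def2-TZVP, usually to within 1.0 kcal/mol; the barriers themselves move at least twice as far: 2.7 kcal/mol in the median against 0.4 kcal/mol; the 1.0 kcal/mol comes from the spread of the gaps' moves and says nothing of the error of either level. The gap of this pair moves by 2.1 kcal/mol, which lies beyond the 1.0 kcal/mol that covers eight cases of ten; the pair's order holds: the pentafluorophenyl member has the lower barrier at B3LYP-D3(BJ)/def2-SVP and at ωB97M-V/def2-TZVP.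

How often such an estimate holds was counted on some computed cases of the class; for further cases it may hold less often.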